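How do these two ketenes join, atom by atom?

Start with what sits at the reacting atoms. In `O=[C:6]=[CH:5]Cl`, C5 bears a chlorine and a hydrogen and is double-bonded to C6, the carbon that carries the oxygen. In `O=[C:1]=[CH:4]F`, C4 bears a fluorine and a hydrogen and is double-bonded to C1, which likewise carries an oxygen. The product side is `O=[C:6]1[C@@H:5](Cl)[C:1](=O)[C@@H:4]1F`.

The step drawn here, read from left to right, is a [2+2] cycloaddition of two ketenes to a cyclobutane-1,3-dione.

On the product side, C5-C1 and C6-C4 are new bonds. C5-C6 drops to a single bond and C4-C1 drops to a single bond; no bond breaks. The four labelled carbons make a four-membered ring, running C6, C5, C1, C4. Each carbonyl carbon stands between C5 and C4, and the drawing gives a defined configuration at both C5 and C4.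

Reaction energies are differences between the separate, relaxed molecules of the two sides; the comparison is of electronic energies in the gas phase; one set of geometries, optimised at B3LYP-D3(BJ)/def2-SVP, serves both levels.

At B3LYP/def2-SVP this step's reaction energy is -33.2 kcal/mol; at B3LYP-D3(BJ)/def2-SVP it is -37.7 kcal/mol, a shift of -4.5 kcal/mol.

Within the class, over 52 counted steps, the median shift is -7.3 kcal/mol and eight of ten fall between -7.9 kcal/mol and -5.2 kcal/mol; this step is not among those counted; it lies over that span.

On a further step of the class, the estimate of the reaction energy at B3LYP-D3(BJ)/def2-SVP is the value at B3LYP/def2-SVP less 7.3 kcal/mol, usually to within 2.1 kcal/mol, as far as that span reaches from the median; what the margin covers is the shift's spread among the counted steps, not the error of either level.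

Applied to this step, the rule turns -33.2 kcal/mol into -40.5 kcal/mol (less 7.3 kcal/mol); at B3LYP-D3(BJ)/def2-SVP the calculation gives -37.7 kcal/mol; the two values lie 2.8 kcal/mol apart, outside the margin.

How often such an estimate holds was counted on some computed cases of the class; for further cases it may hold less often.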